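What happens to the bonds of this sulfenate when it rearranges, and how high is the barrier?

Start with the groups on and next to the reacting atoms, as the reaction is drawn: `C[S:5][O:7][CH2:6][C:9]#[C:1]CC#N>>C[S@@:5](=[O:7])[C:1](CC#N)=[C:9]=[CH2:6]`.

As drawn, from left to right, this step is a [2,3]-sigmatropic rearrangement of a propargylic sulfenate to an allenyl sulfoxide.

The reactant is an open chain with no ring in it. At one end, S5 carries a methyl group and is joined to O7 by a single bond. O7 is bonded to C6, a methylene carbon. C6 is attached to C9, one end of the carbon-carbon triple bond C1-C9. The other end of that triple bond, C1, carries a cyanomethyl group. The methyl group and the cyanomethyl group stay as they are drawn throughout, and the cyano group takes no part in any change of bonds.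

Now walk along the chain from S5 through O7, C6 and C9 to C1. Those are the five reacting atoms, and at the saddle point they form a ring of five atoms. Between the two ends of that stretch, the new bond C1-S5 forms. Inside the stretch, C6-O7 breaks. Three bonds change their order as drawn: O7-S5 rises to a double bond, C9-C6 rises to a double bond, and the triple bond C1-C9 drops to a double bond.

In the product, S5 bears the methyl group, O7 and C1, and it is drawn with a defined configuration. C1 bears the cyanomethyl group and stands at one end of a run of two double bonds through C9, with C6 as the methylene end.

Gas phase, electronic energies, barriers from the reactant at its lowest located minimum; the geometries come from B3LYP-D3(BJ)/def2-SVP.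

This step's barrier reads 23.0 kcal/mol at B3LYP/def2-SVP and 18.7 kcal/mol at B3LYP-D3(BJ)/def2-SVP, a move by -4.3 kcal/mol.

Its class, 65 steps computed alike, has a median of -2.3 kcal/mol for that change, with eight of ten from -4.0 kcal/mol to -0.8 kcal/mol: this step lies under the lower end of that span.

In eight of ten or more of these steps the class's median, added to the barrier at B3LYP/def2-SVP, gave the barrier at B3LYP-D3(BJ)/def2-SVP to within 1.7 kcal/mol: on a next step of the class computed alike allow for that much.

For this step the sum is 20.7 kcal/mol and the barrier at B3LYP-D3(BJ)/def2-SVP 18.7 kcal/mol: 2.0 kcal/mol apart, outside the allowance; without the median added the miss is 4.3 kcal/mol; this step is itself among the 65 steps counted.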